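The reaction `C[O:1][C:5](=[O:4])/[C:7](N)=[CH:9]/N>>C[O:1][C@@H:9](N)[C:7](N)=[C:5]=[O:4]` begins at a methyl ester: the methoxy oxygen O1 and the carbonyl oxygen O4 sit on C5, C5 sits on C7, and C7 carries an amino group and a double bond to C9, which bears a hydrogen and a second amino group. Sorted by what happens to the bonds, this step stands with steps that start from one molecule, from two public data sets, recomputed at one level, in which likewise a carbon-oxygen bond forms, a carbon-oxygen bond breaks, a carbon-carbon single bond becomes a double bond and a carbon-carbon double bond becomes a single bond. The sorting looks at the changing bonds and at which of them share an atom, at nothing beyond in the molecule; the members hold up to 10 non-hydrogen atoms. The reactant and the product are isomers. C5, C7 and C9 form a chain of three carbons with C7 in the middle, so O1 is bonded to one end of the chain in the reactant and to the other end in the product. C5-O1 breaks, and C9-O1 forms in the same step. C7-C9 drops to a single bond, and C5-C7 rises to a double bond. At the saddle point, O1, C5, C7 and C9 form a four-membered ring, and O4 lies outside it. The product is a ketene, in which C5 has double bonds to C7 and O4 and bears no other group. C9 now bears the methoxy group, an amino group, a hydrogen and C7; it is a new stereocentre, drawn with one configuration. In this class one molecule passes through the saddle point; its barriers here are measured from the minimum at the reactant end of the path, at B3LYP-D3(BJ)/def2-SVP, on that level's own geometries and harmonic frequencies, the gas ideal at 1 atm, 298.15 K. A Gibbs free energy of activation adds to the electronic barrier the changes in zero-point energy, thermal enthalpy and, times minus the temperature, entropy. For this step the calculation gives 55.5 kcal/mol in electronic energy and 54.6 kcal/mol in free energy: its correction is -0.9 kcal/mol. 284 of this class's steps give a median correction of -2.2 kcal/mol; their middle four fifths span -3.3 kcal/mol to -0.7 kcal/mol; the step told here lies inside that range. A margin of 1.5 kcal/mol around the electronic barrier less 2.2 kcal/mol took in at least four in five of these steps: keep it for a further step. For this step the median correction gives 53.3 kcal/mol, the computed barrier 54.6 kcal/mol: a gap of 1.3 kcal/mol, inside the margin.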